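`CC1(C(F)F)CC[C:7](=[O+:3][O-:6])[CH2:2]C1`

H2-O6 has to form and H2-C2 has to break on the way across `CC1(C(F)F)CC[C:7](=[O+:3][O-:6])[CH2:2]C1>>C[C@@]1(C(F)F)CC[C:7]([O:3][OH:6])=[CH:2]C1`. The step drawn here, read from left to right, is a 1,4-shift of a hydrogen from the syn alkyl group of a carbonyl oxide to its end oxygen.

The reactant is built on a six-membered carbon ring. C7 is a ring carbon with a double bond to O3, and O3 is bonded in turn to O6. O3 bears the formal positive charge and O6 the formal negative charge. C2 is the ring methylene next to C7, and H2 is one of its two hydrogens. The ring carbon across from C7 carries a methyl group and a difluoromethyl group, and that carbon is neither C2 nor C7. On the product side, C2-C7 rises to a double bond and C7-O3 drops to a single bond, while O6 ends up carrying the former H2.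

So H2 has to travel from C2 to O6, with C7 and O3 lying between those two atoms. Where does H2 stand at the saddle point? Which of its two bonds has come further by then? Do the bonds between the two ends change in the same stage?

The optimised saddle structure has H2-O6 at 1.38 Å and H2-C2 at 1.34 Å at the transition state. For scale, the path starts from H2-C2 measuring 1.10 Å at the reactant end of the path and ends at H2-O6 measuring 0.97 Å at the product end of the path.

To judge progress, note that by bond order is meant the Wiberg bond order in the IAO basis, by charge the IAO charge, at B3LYP-D3(BJ)/def2-SVP. The saddle structure carries a bond order of 0.36 for H2-O6 at the transition state and a bond order of 0.51 for H2-C2. H2-O6 has covered 40% of the way to its product bond order, and H2-C2 has covered 44% of the way to its product bond order. At the transition state, H2-C2 and H2-O6 are about equally far along. On average the two forming and breaking bonds stand at 42% of their change in bond order at the transition state, and the saddle point is central.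

What of C2-C7 and C7-O3, the bonds in between? The same structure has a bond order of 1.31 for C2-C7 at the transition state and a bond order of 1.32 for C7-O3. Along the path the bonds change in one stage.

Does H2 travel with charge on it, and what happens at O6? The calculation has 0.18 e on H2 at the reactant end of the path and 0.24 e on H2 at the transition state. The terminal oxygen shows -0.46 e on O6 at the reactant end of the path and -0.40 e on O6 at the transition state.

How high is the climb, and where does the step end? Here the level is M06-2X/def2-TZVP//B3LYP-D3(BJ)/def2-SVP in the gas phase, energies are told in electronic energy and a barrier is measured from the reactant at its lowest located minimum, save where something else is named. The calculation gives a 15.5 kcal/mol barrier at M06-2X/def2-TZVP//B3LYP-D3(BJ)/def2-SVP in the gas phase, in electronic energy, above the reactant at its lowest located minimum. For the end of the step, it finds a -23.6 kcal/mol reaction energy at M06-2X/def2-TZVP//B3LYP-D3(BJ)/def2-SVP in the gas phase, in electronic energy, between the reactant and the product, each at its lowest located minimum.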